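`Br[C:2]([CH:7]=[CH2:6])=[CH2:5].O=C[C:1](Br)=[CH2:3]`

Two bonds have to be made and none has to be broken outright: C6-C1 forms, and C5-C3 forms in the same step. The other changes are changes of bond order. C1-C3 drops to a single bond, C2-C5 drops to a single bond and C6-C7 drops to a single bond, while C7-C2 rises to a double bond. The diene is `Br[C:2]([CH:7]=[CH2:6])=[CH2:5]`, an open chain of four carbons with C5 and C6 as its two methylene ends and C2 and C7 as its two inner carbons. A bromine atom sits on C2, and C7 carries one hydrogen. The second molecule is the aldehyde `O=C[C:1](Br)=[CH2:3]`, whose alkene unit joins C1 to C3. C3 is a methylene end. C1 carries two groups, a bromine atom and the formyl group, and it has no hydrogen. Each of the two carbons that will be joined to the diene's ends is thus either a bare methylene or this fully substituted carbon, and the diene's bromine-bearing carbon C2 lies next to C5.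

The product is `O=C[C@:1]1(Br)[CH2:6][CH:7]=[C:2](Br)[CH2:5][CH2:3]1`, a cyclohexene with a six-membered carbon ring. Going round the ring, the atoms run C1, C6, C7, C2, C5, C3. All the substituents stay on the carbons that held them in the starting molecules. C1 is now a ring carbon bearing both the bromine atom and the formyl group, whose carbon stands outside the ring, and it is the one stereocentre as drawn. C2 bears the second bromine atom and is now one end of the ring's double bond, and C7, with its hydrogen, is the other end. C3, C5 and C6 are ring methylene groups. Two ring carbons separate C1 from C2 on each side, which places the two bromine-bearing carbons opposite each other on the ring. At the transition state the reacting atoms form a ring of six atoms, the diene is s-cis, and the path is exo.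

A card of this reaction's class is counted over 38 reactions that we have computed ourselves, each with a path that joins its two ends; each is, as drawn, a Diels-Alder reaction; all of them are computed here along the path that puts the dienophile's carbonyl, cyano or nitro group exo (away from the diene's inner carbons) and places the carbon that bears it 1,4 to the diene's substituted carbon on the new ring, and pair a 2-substituted open-chain diene with a 1,1-disubstituted alkene. The level is ωB97M-V/def2-TZVP//B3LYP-D3(BJ)/def2-SVP in the gas phase, the energies are electronic, and a barrier counts from the separated molecules. From 14.9 kcal/mol to 18.5 kcal/mol run the middle eight tenths of the card's barriers; the median of all is 16.8 kcal/mol. Tried on its own members, each left out in turn, the median of the others misses the calculated barrier by 1.4 kcal/mol on the mean; 82% of these estimates lie within two kcal/mol. For this reaction the estimate, the median of the other members, is 17.0 kcal/mol. Its calculated barrier is 16.4 kcal/mol. That lies inside the span of the card's middle eight tenths. At 0.6 kcal/mol too high, the estimate's miss is smaller than the card's mean error of 1.4 kcal/mol. At the saddle point, C6-C1: between 2.51 Å and 2.79 Å in eight of ten of the card's reactions, 2.61 Å by the card's estimate, 2.77 Å in the calculation; C5-C3: between 1.99 Å and 2.09 Å in eight of ten of the card's reactions, 2.04 Å by the card's estimate, 2.00 Å in the calculation. The saddle point is early, judged by how far the bond changes have come.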